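Bonds to make and break in `c1cc[c:8]([O:7]/[CH:6]=[N:4]/C2CC2)cc1>>c1cc[c:8]([N:4](C2CC2)[CH:6]=[O:7])cc1`: C8-N4 forms and C8-O7 breaks. All of this happens inside one neutral molecule, with no second partner drawn. In the reactant, C8 is a carbon of a benzene ring, the one position on that ring with a substituent, and it carries O7. O7 links the ring to C6, a carbon with one hydrogen on it. C6 is double-bonded to N4, and N4 has no hydrogen: its other bond goes to a cyclopropyl group, a three-membered ring attached through one of its carbons. Counted along the chain C8, O7, C6, N4, the nitrogen lies three bonds from C8, so the benzene ring has to move from one end of that chain to the other. In the same step, C6-N4 drops to a single bond and O7-C6 rises to a double bond. What's new in the product, a formamide, is the formyl group, with O7 now bound to C6 alone, and a nitrogen N4 that bears three carbons: C8, C6 and the cyclopropyl carbon.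

This reaction's class has a card (the numbers of one class's reactions, counted together), which rests on 54 reactions of our own computing; each is, as drawn, a Chapman rearrangement; without exception they start from an imidate with an aromatic ring on its oxygen and a carbon group on its nitrogen. Electronic energies throughout, at ωB97M-V/def2-TZVP//B3LYP-D3(BJ)/def2-SVP in the gas phase; barriers are measured from the minimum at the reactant end of the path. 44.4 kcal/mol is the card's median barrier, and 39.5 kcal/mol to 46.8 kcal/mol holds eight of ten of its barriers. The card checks itself: one member is left out and estimated by the median of the rest, and so each in turn; the mean miss is 2.8 kcal/mol, and for 39% of the members the estimate comes within two kcal/mol. Left out in its turn, this reaction is given 44.3 kcal/mol. Calculated, this reaction's barrier is 45.9 kcal/mol. Of the card's barriers eight in ten fill a range, and this one lies inside it. The estimate is 1.6 kcal/mol too low; this miss is smaller than the card's mean error, 2.8 kcal/mol. At the saddle point, C8-N4 spans 1.80 Å to 1.93 Å over the card's middle eight tenths, is estimated at 1.89 Å and calculated at 1.89 Å; C8-O7 spans 1.68 Å to 1.82 Å over the card's middle eight tenths, is estimated at 1.77 Å and calculated at 1.79 Å.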